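`C[CH:7]=[C:4]=[CH2:8].O=[C:3]=[NH:6]`

Student: How high is the barrier of this step, and which number do I quote when every level gives its own?

Tutor: Start with the ring of six atoms in which the bonds change at the saddle point: C7, C4, C8, H8, N6 and C3. The two molecules are `C[CH:7]=[C:4]=[CH2:8]` and `O=[C:3]=[NH:6]`, and the product is `C[CH:7]([C:3](=O)[NH2:6])[C:4]#[CH:8]`. Read the changes off the drawings. C7-C3 forms and joins the two carbon skeletons. N6-H8 forms, while C8-H8 breaks, so the hydrogen passes from carbon to nitrogen. Inside the hydrocarbon, C7-C4 drops to a single bond, and C4-C8, drawn double at the start, is drawn triple in the product. In the other partner, C3-N6 drops to a single bond. That is the whole step.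

The saddle point and the minima on both sides of it were optimised at B3LYP-D3(BJ)/def2-SVP in the gas phase; each of the other levels is a single point on those geometries. Here we need a convention: energies are given in electronic energy at B3LYP-D3(BJ)/def2-SVP in the gas phase, unless something else is named, and a barrier is counted from the separated molecules.

Now your question splits in two. What does leaving the geometry's own level do to the barrier? And what does the barrier itself come to at each level?

Take the shifts in turn, beginning with the level whose name stands nearest to the geometry's own. In electronic energy in the gas phase, the change from B3LYP-D3(BJ)/def2-SVP to B3LYP/def2-SVP//B3LYP-D3(BJ)/def2-SVP raises the barrier, counted from the separated molecules, by 5.3 kcal/mol. Next comes a level with another name throughout: in electronic energy in the gas phase, the change from B3LYP-D3(BJ)/def2-SVP to M06-2X/def2-TZVP//B3LYP-D3(BJ)/def2-SVP raises the barrier, counted from the separated molecules, by 6.0 kcal/mol. For the third of them, in electronic energy in the gas phase, the change from B3LYP-D3(BJ)/def2-SVP to ωB97M-V/def2-TZVP//B3LYP-D3(BJ)/def2-SVP raises the barrier, counted from the separated molecules, by 7.0 kcal/mol.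

With the shifts told, here are the barriers themselves, in the same order of levels, each to be quoted only with the name of its level: the barrier in electronic energy above the separated molecules in the gas phase, always with the saddle point and the minima on both sides as optimised at B3LYP-D3(BJ)/def2-SVP, comes to 35.2 kcal/mol at B3LYP-D3(BJ)/def2-SVP, 40.6 kcal/mol at B3LYP/def2-SVP, 41.2 kcal/mol at M06-2X/def2-TZVP and 42.2 kcal/mol at ωB97M-V/def2-TZVP.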